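`Clc1ccc([C:6]#[N+:9][S-:2])cc1.CC(=O)O[CH:7]=[CH2:8]>>CC(=O)O[C@@H:7]1[S:2][N:9]=[C:6](c2ccc(Cl)cc2)[CH2:8]1`

`Clc1ccc([C:6]#[N+:9][S-:2])cc1.CS[CH:7]=[CH2:8]>>CS[C@@H:7]1[S:2][N:9]=[C:6](c2ccc(Cl)cc2)[CH2:8]1`

The pair shown is made of two reactions of a single class: from left to right as drawn, a 1,3-dipolar cycloaddition of a nitrile sulfide to an alkene each time.

The single change between the two reactions is the group on C7: an acetoxy group in the acetoxy member, a methylthio group in the methylthio member. Each left-hand side holds two molecules. One of them is common to both members: a nitrile sulfide, with a para-chlorophenyl ring on C6 and the chain C6, N9, S2, drawn with a triple bond C6-N9, a positive charge on N9 and a negative charge on S2. The other is an alkene with the double bond C7-C8, where C8 is a bare methylene end and C7 carries one hydrogen and the varied group. That group is joined to C7 through its oxygen in the acetoxy member and through its sulfur in the methylthio member.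

Each right-hand side is one molecule, with a five-membered ring of S2, N9, C6, C8 and C7. Two bonds are new there: C6-C8 forms and S2-C7 forms. C6-N9 drops to a double bond, C7-C8 drops to a single bond, and the two formal charges are gone. No link between two atoms is lost. On both sides the varied group stands directly on C7, an atom whose bonds change; on the right-hand side, C7 is the ring carbon bonded to S2.

The reaction energies compared come from the single level B3LYP-D3(BJ)/def2-SVP, for the gas phase; a difference of 1.0 kcal/mol or less is too close to call; above that, the lower reaction energy is the more negative or less positive one; right-hand side less left-hand side, taken between the separate, relaxed molecules of the two sides: that is either member's reaction energy; the four numbers rest on the structures optimised at B3LYP-D3(BJ)/def2-SVP, on which the harmonic frequencies are computed at the same level; each free energy is that of ideal gases at 1 atm and 298.15 K; a product that is one molecule has less free motion than the two reactants had, and only the free energy counts that loss of entropy.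

The acetoxy member's reaction energy in electronic energy amounts to -45.9 kcal/mol, the methylthio member's to -47.0 kcal/mol; the methylthio member's reaction energy is the lower of the two, by 1.1 kcal/mol.

Taken in free energy, the reaction energy is -28.8 kcal/mol in the acetoxy member's case and -29.0 kcal/mol in the methylthio member's; the two differ by 0.2 kcal/mol: too close to call.

On paper, the methylthio member's reaction forwards and the acetoxy member's backwards add up to an exchange, whose energy is the methylthio member's reaction energy less the acetoxy member's.

The shifts from electronic energy to free energy are +17.1 kcal/mol (the acetoxy member) and +18.0 kcal/mol (the methylthio member); that takes the difference from -1.1 kcal/mol to -0.2 kcal/mol: a change of 0.9 kcal/mol.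

For this class the count runs over 1,131 pairs, which draw on 621 reactions: by size, reaction energies shift by 17.4 kcal/mol in the median and differences change by 0.7 kcal/mol; eight in ten differences change by no more than 1.4 kcal/mol; 879 pairs can be ranked in electronic energy, and in free energy the ranking is unchanged in 802, reversed in none and lost, as too close, in 77; that count includes this pair.

If a further pair from the class is to be judged, take the difference in free energy to be its value in electronic energy: within 1.4 kcal/mol of that value eight times out of ten; the lower member stays the lower in 802 of 879 pairs that can be ranked; one reaction energy alone shifts by 17.4 kcal/mol in the median, at least double the 0.7 kcal/mol of a difference; the 1.4 kcal/mol reflects how the differences scatter, not how accurate the harmonic treatment is.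

This pair: a change of 0.9 kcal/mol in the difference, within the 1.4 kcal/mol that covers eight pairs in ten; and a ranking is possible in electronic energy (the methylthio member lower) but not in free energy.

How often such an estimate holds was counted on some computed cases of the class; for further cases it may hold less often.

With the geometries unchanged, a better level, ωB97M-V/def2-TZVP, gives electronic reaction energies of -54.7 kcal/mol for the acetoxy member and -54.1 kcal/mol for the methylthio member. By those values the two reaction energies are too close to rank. In free energy, by the same corrections as above, they become -37.6 kcal/mol for the acetoxy member and -36.1 kcal/mol for the methylthio member, so there the acetoxy member has the lower reaction energy.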